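The first thought on seeing `O=[c:7]1[o:6][n:9][c:8](-[c:1]2ccc(-c3ccccc3F)nc2)[o:3]1>>O=[C:7]=[O:6].Fc1ccccc1-c1cc[c:1]([N:9]=[C:8]=[O:3])cn1` goes to the five-membered ring and to the way it must come apart.

As drawn, from left to right, this step is a loss of carbon dioxide from a dioxazolone to an isocyanate (the Lossen type).

What do the structures themselves say? The ring runs from C7 to O6, N9, C8 and O3, and back to C7. C7 also carries a carbonyl oxygen outside the ring. C8 is joined to C1, which belongs to a six-membered ring with one nitrogen, and that ring bears a fluorinated phenyl group. C1-C8, N9-O6 and C7-O3 break, and C1-N9 forms. C7 leaves with O6 as carbon dioxide, and C8 ends as the central carbon of the isocyanate, with O3 as its oxygen.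

How high should the barrier be? The forecaster reasoned that the ring nitrogen and the fluorinated phenyl group would leave the heteroaryl group on C1 electron poor. Such a group should be a poorly activated migrating group, and the barrier should lie on the high side for this class.

What should the saddle point look like? The forecaster thought that the weak nitrogen-oxygen bond would be the trigger. The forecaster expected N9-O6 to be stretched well beyond its normal length and still unsevered at the saddle point. C1-N9 should still be long there, because the migration should trail the ring opening. Bond making should stand behind bond breaking at that point. The forecaster concluded that the transition state would be central.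

Now the energies. What follows is free energy (low modes after Grimme, 1 atm) at ωB97X-D/def2-TZVP on geometries from B3LYP-D3(BJ)/def2-SVP in the gas phase wherever nothing else is named, with each barrier counted from the minimum at the reactant end of the path. For the step as a whole the calculation gives a reaction energy of -49.1 kcal/mol in free energy (low modes after Grimme, 1 atm) between the minima at the two ends of the path at ωB97X-D/def2-TZVP//B3LYP-D3(BJ)/def2-SVP in the gas phase.

How high is the pass on the way there? In the calculation, with the saddle point and the minima on both sides kept as optimised at B3LYP-D3(BJ)/def2-SVP, the barrier in free energy (low modes after Grimme, 1 atm) above the minimum at the reactant end of the path in the gas phase comes to 37.8 kcal/mol at B3LYP-D3(BJ)/def2-SVP, 45.3 kcal/mol at M06-2X/def2-TZVP, 38.7 kcal/mol at ωB97X-D/6-311+G(d,p), 45.0 kcal/mol at ωB97X-D/def2-SVP and 41.5 kcal/mol at ωB97X-D/def2-TZVP. The blind forecast of 33.0 kcal/mol for the barrier in free energy (low modes after Grimme, 1 atm) above the minimum at the reactant end of the path at ωB97X-D/def2-TZVP//B3LYP-D3(BJ)/def2-SVP in the gas phase was 8.5 kcal/mol too low.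

Now the geometry. For the ring bond between nitrogen and oxygen the optimised structures show N9-O6 measuring 1.40 Å at the reactant end of the path and N9-O6 measuring 1.93 Å at the transition state. The forecast of 1.85 Å for N9-O6 was 0.08 Å too short, which counts as a hit.

For the new bond to the aryl carbon they show C1-N9 measuring 1.39 Å at the product end of the path and C1-N9 measuring 2.14 Å at the transition state. The forecast of 2.10 Å for C1-N9 was 0.04 Å too short, which counts as a hit.

Two more bonds break in this step. The bond that ties the aryl carbon to the ring appears as C1-C8 measuring 1.45 Å at the reactant end of the path and C1-C8 measuring 1.52 Å at the transition state. The remaining ring bond appears as C7-O3 measuring 1.38 Å at the reactant end of the path and C7-O3 measuring 2.12 Å at the transition state.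

What happens to the electrons of the two oxygens that lose a ring bond? The bond orders are of Wiberg's kind, in the IAO basis and the charges are IAO charges, at B3LYP-D3(BJ)/def2-SVP. The oxygen that stays on the isocyanate side carries O3 with a charge of -0.30 e at the reactant end of the path and O3 with a charge of -0.47 e at the transition state. The oxygen that goes off in carbon dioxide carries O6 with a charge of -0.21 e at the reactant end of the path and O6 with a charge of -0.30 e at the transition state.

What do these two oxygens keep to their carbons? The saddle point has C8-O3 with a bond order of 1.50 and O6-C7 with a bond order of 1.67.

How far has each changing bond come? C1-N9 has covered 15% of the way to its product bond order, and C1-C8 has covered 20% of the way to its product bond order. N9-O6 has covered 65% of the way to its product bond order, and C7-O3 has covered 80% of the way to its product bond order. Along the path the bonds change in one stage. The four forming and breaking bonds have made 45% of their change in bond order on average at the transition state. The blind forecast that the transition state would be central holds: the saddle point is central.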